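Look at the drawing first: in `C[C:7]([CH:1]=[CH2:6])=[CH2:5].c1ccc([CH:2]=[S:4])cc1>>C[C:7]1=[CH:1][CH2:6][C@H:2](c2ccccc2)[S:4][CH2:5]1`, a methyl group sits on C7, one of the diene's two inner carbons, and C1, the other inner carbon, carries one hydrogen. The two outer carbons are methylene ends, C5 bonded to C7 and C6 bonded to C1. The partner carries a phenyl ring and one hydrogen on C2, which is double-bonded to S4, and S4 has no other substituent. The step drawn here, read from left to right, is a hetero-Diels-Alder reaction of a diene with a thiocarbonyl compound. The product is a single molecule, a six-membered ring of five carbons and one sulfur. Two bonds form: C6-C2 joins a methylene end to the carbon with the phenyl ring, and C5-S4 joins the other methylene end to sulfur. C2-S4 drops to a single bond, C7-C5 drops to a single bond, and C6-C1 drops to a single bond. C1-C7 rises to a double bond inside the ring. C2 ends up with four different neighbours, namely S4, C6, the phenyl ring and a hydrogen, and the product is drawn as one mirror-image form at that centre. S4 ends up with two carbon neighbours, C2 and C5, and no hydrogen. By reaction energy is meant the difference between the separate, relaxed molecules of the two sides; the geometries come from B3LYP-D3(BJ)/def2-SVP and stay the same at both levels; all energies are electronic energies in the gas phase. At B3LYP/def2-SVP this step's reaction energy is -27.8 kcal/mol; at B3LYP-D3(BJ)/def2-SVP it is -35.9 kcal/mol: the reaction energy shifts by -8.1 kcal/mol. For this class (160 counted steps), the median shift is -11.5 kcal/mol, with eight of ten between -14.2 kcal/mol and -7.9 kcal/mol; among those counted, this step lies inside that span. As to a further step of the class, take 11.5 kcal/mol off its reaction energy at B3LYP/def2-SVP to estimate the one at B3LYP-D3(BJ)/def2-SVP, allowing 3.6 kcal/mol, as far as that span reaches from the median; what the margin covers is the shift's spread among the counted steps, not the error of either level. Worked on this step, -27.8 kcal/mol less 11.5 kcal/mol makes -39.3 kcal/mol; at B3LYP-D3(BJ)/def2-SVP the calculation gives -35.9 kcal/mol; the two values lie 3.4 kcal/mol apart, inside the margin; taken over unchanged, the value at B3LYP/def2-SVP would lie 8.1 kcal/mol from the one at B3LYP-D3(BJ)/def2-SVP.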